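`C=C[C:1]#[N+:7][O-:3].C/[N:9]=[CH:5]/CC(F)(F)F`

How high is the barrier when this nitrile oxide meets this imine, and what margin do I keep for a further reaction of the same class?

The ring of atoms in which the bonds change has five members at the saddle point, C1, N7, O3, C5 and N9, and the reaction as drawn is the place to read them off: `C=C[C:1]#[N+:7][O-:3].C/[N:9]=[CH:5]/CC(F)(F)F>>C=C[C:1]1=[N:7][O:3][C@@H:5](CC(F)(F)F)[N:9]1C`.

As drawn, from left to right, this step is a 1,3-dipolar cycloaddition of a nitrile oxide to an imine.

Let us take the molecules one at a time. The left-hand one is `C=C[C:1]#[N+:7][O-:3]`. A vinyl group is attached to C1, C1 carries a triple bond to N7, and N7 is bonded to O3. N7 bears the formal positive charge and O3 the formal negative charge. This molecule therefore offers a chain of three reacting atoms, with C1 and O3 as its ends.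

The right-hand one is `C/[N:9]=[CH:5]/CC(F)(F)F`. Its reacting part is the double bond between N9 and C5. N9 carries a methyl group. C5 carries one hydrogen and a methylene group, and that methylene group carries the trifluoromethyl group. This molecule has no formal charges.

Now pair the ends of the chain with the two atoms of the double bond. C1-N9 forms, and O3-C5 forms, so two bonds form in the same step. C1-N7 drops from a triple to a double bond, and N9-C5 drops to a single bond. N7-O3 is drawn as a single bond on both sides, while the formal charges on N7 and O3 are gone from the drawing. The vinyl group, the methyl group and the methylene group with its trifluoromethyl group keep all their bonds as drawn.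

In the product, `C=C[C:1]1=[N:7][O:3][C@@H:5](CC(F)(F)F)[N:9]1C`, the two new bonds close a ring. C1 now bears N9 as well as the vinyl group, and C5 now bears O3 as well as its hydrogen and its methylene group, with one defined configuration as drawn.

Counted from the separated molecules; in this class two molecules meet at the saddle point; all at B3LYP-D3(BJ)/def2-SVP, geometries and harmonic frequencies too, as ideal gases at 298.15 K and 1 atm each.

The Gibbs free energy of activation is the electronic barrier plus the changes in zero-point energy and thermal enthalpy, plus the entropy term, which is minus the temperature times the change in entropy.

In electronic energy 4.6 kcal/mol, in free energy 17.5 kcal/mol: this reaction's correction comes to +12.9 kcal/mol.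

Two molecules become one unit at the saddle point, so free motion turns into vibration: the entropy term alone comes to +12.3 kcal/mol.

57 reactions of the class are counted: their median correction is +13.4 kcal/mol, and four of five run from +11.7 kcal/mol to +14.5 kcal/mol; here it lies inside that range.

A margin of 1.7 kcal/mol around the electronic barrier plus 13.4 kcal/mol took in at least four in five of these reactions: keep it for a further reaction.

4.6 kcal/mol plus 13.4 kcal/mol makes 18.0 kcal/mol; computed: 17.5 kcal/mol; the gap, 0.5 kcal/mol, lies inside the margin.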